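At the reactant end of the path stands `C[SiH2:5][CH2:6][C@H:8](c1ccoc1)[F:7]`, a silane that carries fluorine on the carbon next but one to silicon. Si5 bears a methyl group, two hydrogens and the methylene carbon C6. C6 is joined to C8, and C8 bears F7, one hydrogen and a five-membered ring with one oxygen atom, attached through a ring carbon. Si5 and F7 share no bond in this structure: the chain from one to the other runs through C6 and C8, so the four atoms Si5, C6, C8 and F7 are the ones to follow. The reaction as drawn is `C[SiH2:5][CH2:6][C@H:8](c1ccoc1)[F:7]>>C[SiH2:5][F:7].c1cc([CH:8]=[CH2:6])co1`. The step drawn here, read from left to right, is a four-centre beta-elimination of a 2-substituted ethylsilane.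

The drawing fixes the changes in the bonds. Si5-F7 forms, Si5-C6 breaks and C8-F7 breaks, which counts one new bond and two lost ones. C6-C8 rises to a double bond. The products are `C[SiH2:5][F:7]`, which holds Si5 with F7, and `[CH2:6]=[CH:8]c1ccoc1`, which holds the ring on the new double bond between C8 and C6. Fluorine thus passes from carbon to silicon across the chain. The structures leave open the position of the transition state, its height and the order in which the bonds change.

The account of the path uses two conventions. By bond order is meant the Wiberg bond order in the IAO basis, by charge the IAO charge. Unless something else is named, an energy here is an electronic energy at B3LYP-D3(BJ)/def2-SVP in the gas phase and a barrier is counted from the minimum at the reactant end of the path.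

Where does the transition state lie? The transition state comes at 48% of the stretch of the path in which the bonds change. How far have the three drawn bonds changed by then? The three forming and breaking bonds have made 50% of their change in bond order at the transition state, on average: by that measure (under 40% early, over 60% late) it is central; where it lies on the way, in per cent of the stretch, is another measure. The bonds to inspect at the saddle point are Si5-F7, Si5-C6 and C8-F7. 48% of the way along the stretch of the path in which the bonds change, the electronic energy at B3LYP-D3(BJ)/def2-SVP in the gas phase lies 29.9 kcal/mol above the minimum at the reactant end of the path; Si5-F7 measures 1.89 Å (bond order 0.35), Si5-C6 measures 2.07 Å (0.58), C8-F7 measures 1.93 Å (0.29). How high is the climb to this point? The climb comes out as a barrier of 29.9 kcal/mol in electronic energy above the minimum at the reactant end of the path at B3LYP-D3(BJ)/def2-SVP in the gas phase, set beside a barrier of 28.8 kcal/mol in electronic energy above the minimum at the reactant end of the path at ωB97M-V/def2-TZVP//B3LYP-D3(BJ)/def2-SVP in the gas phase.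

Do the bonds change together or one after the other? Along the path C8-F7 changes before Si5-C6. The carbon-fluorine bond C8-F7 and the silicon-carbon bond Si5-C6 can each be placed on the stretch. C8-F7 reaches half of its change at 40% of the stretch of the path in which the bonds change, and Si5-C6 reaches half of its change at 58% of that stretch. The path has a single stage.

The next point to inspect puts attention on Si5-C6 and on Si5-F7. 76% of the way along the stretch of the path in which the bonds change, the electronic energy at B3LYP-D3(BJ)/def2-SVP in the gas phase lies 18.2 kcal/mol above the minimum at the reactant end of the path; Si5-F7 measures 1.71 Å (bond order 0.58), Si5-C6 measures 2.38 Å (0.24), C8-F7 measures 2.27 Å (0.04). From the point at 76% of that stretch the energy has 39.9 kcal/mol yet to fall to the minimum at the product end of the path. For the step as drawn, the calculation gives a reaction energy of -21.7 kcal/mol in electronic energy between the minima at the two ends of the path at B3LYP-D3(BJ)/def2-SVP in the gas phase.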